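Start with what hangs on the reacting atoms in `COc1ccccc1[S@@:6](=[O:9])[S:4][CH3:5]`. S6 carries O9, S4 and an aryl ring with a methoxy group in the ortho position. S4 carries the methyl carbon C5, and C5 carries H5. What happens to these atoms? The reaction as drawn is `COc1ccccc1[S@@:6](=[O:9])[S:4][CH3:5]>>COc1ccccc1[S:6][OH:9].[S:4]=[CH2:5]`.

As drawn, from left to right, this step is a syn elimination of a thiosulfinate over five centres, giving a thiocarbonyl compound and a sulfenic acid.

Read the bonds off the drawing: H5-O9 forms, H5-C5 breaks and S4-S6 breaks, while C5-S4 rises to a double bond and S6-O9 drops to a single bond. At the transition state the reacting atoms form a ring of five atoms.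

What would you guess from the structures alone? The forecaster reasoned that the weak S4-S6 bond and the basic sulfinyl oxygen would assist the hydrogen transfer. It also expected the strong H5-C5 bond and the small ring to push the barrier up. The forecaster argued that the H5-C5 bond, the S4-S6 bond and the sulfur-oxygen double bond would be traded for a comparatively weak H5-O9 bond and a weak pi bond between C5 and S4. It concluded that the fragmentation should be uphill in electronic energy.

Now to the numbers, and first to the convention: barriers are counted from the reactant at its lowest located minimum; unless something else is named they are given in electronic energy, in the gas phase, at ωB97M-V/def2-TZVP//B3LYP-D3(BJ)/def2-SVP. For this saddle point the calculation gives a 28.5 kcal/mol barrier in electronic energy above the reactant at its lowest located minimum at ωB97M-V/def2-TZVP//B3LYP-D3(BJ)/def2-SVP in the gas phase. The blind forecast of 31.0 kcal/mol for the barrier in electronic energy above the reactant at its lowest located minimum at ωB97M-V/def2-TZVP//B3LYP-D3(BJ)/def2-SVP in the gas phase lies 2.5 kcal/mol over the calculated value.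

Does that figure stay put when the kind of energy changes? The next kind is a 25.1 kcal/mol barrier in electronic energy with zero-point energy above the reactant at its lowest located minimum at ωB97M-V/def2-TZVP//B3LYP-D3(BJ)/def2-SVP in the gas phase. Then comes a 24.6 kcal/mol barrier in enthalpy above the reactant at its lowest located minimum at ωB97M-V/def2-TZVP//B3LYP-D3(BJ)/def2-SVP in the gas phase.

The free energy of activation is the free energy of the transition state minus that of the reactant, at a given temperature and standard state. In harmonic form the calculation has a 25.3 kcal/mol barrier in free energy (harmonic, 1 atm) above the reactant at its lowest located minimum at ωB97M-V/def2-TZVP//B3LYP-D3(BJ)/def2-SVP in the gas phase. At the other standard state you read a 25.3 kcal/mol barrier in free energy (harmonic, 1 M) above the reactant at its lowest located minimum at ωB97M-V/def2-TZVP//B3LYP-D3(BJ)/def2-SVP in the gas phase. Change the treatment of the low modes and you arrive at a 25.4 kcal/mol barrier in free energy (low modes after Grimme, 1 atm) above the reactant at its lowest located minimum at ωB97M-V/def2-TZVP//B3LYP-D3(BJ)/def2-SVP in the gas phase. Its partner at the other standard state is a 25.4 kcal/mol barrier in free energy (low modes after Grimme, 1 M) above the reactant at its lowest located minimum at ωB97M-V/def2-TZVP//B3LYP-D3(BJ)/def2-SVP in the gas phase.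

How do these moves look as shifts at the level of the geometry? Step by step, going from electronic energy to electronic energy with zero-point energy at B3LYP-D3(BJ)/def2-SVP in the gas phase lowers the barrier, counted from the reactant at its lowest located minimum, by 3.4 kcal/mol. In the same way, going from electronic energy to enthalpy at B3LYP-D3(BJ)/def2-SVP in the gas phase lowers the barrier, counted from the reactant at its lowest located minimum, by 3.9 kcal/mol. And going from electronic energy to free energy (harmonic, 1 atm) at B3LYP-D3(BJ)/def2-SVP in the gas phase lowers the barrier, counted from the reactant at its lowest located minimum, by 3.2 kcal/mol.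

Now hold the structures fixed and change the method. Keeping the structures of the saddle point and of the minima on both sides as B3LYP-D3(BJ)/def2-SVP gave them, the barrier in electronic energy above the reactant at its lowest located minimum in the gas phase is 17.6 kcal/mol at B3LYP-D3(BJ)/def2-SVP, 22.1 kcal/mol at B3LYP-D3(BJ)/6-31G(d), 21.2 kcal/mol at M06-2X/6-311+G(d,p), 20.9 kcal/mol at ωB97X-D/def2-SVP and 28.5 kcal/mol at ωB97M-V/def2-TZVP. How far does each method move from the geometry's own level? Take them one at a time. To begin with, set against B3LYP-D3(BJ)/def2-SVP, B3LYP-D3(BJ)/6-31G(d)//B3LYP-D3(BJ)/def2-SVP raises the barrier, counted from the reactant at its lowest located minimum, by 4.5 kcal/mol, both in electronic energy in the gas phase. Next, set against B3LYP-D3(BJ)/def2-SVP, M06-2X/6-311+G(d,p)//B3LYP-D3(BJ)/def2-SVP raises the barrier, counted from the reactant at its lowest located minimum, by 3.6 kcal/mol, both in electronic energy in the gas phase. Finally, set against B3LYP-D3(BJ)/def2-SVP, ωB97X-D/def2-SVP//B3LYP-D3(BJ)/def2-SVP raises the barrier, counted from the reactant at its lowest located minimum, by 3.3 kcal/mol, both in electronic energy in the gas phase.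

Where does the step lead? The path shows a reaction energy of 22.1 kcal/mol in electronic energy between the minima at the two ends of the path at ωB97M-V/def2-TZVP//B3LYP-D3(BJ)/def2-SVP in the gas phase. Its geometry method shows a reaction energy of 12.9 kcal/mol in electronic energy between the minima at the two ends of the path at B3LYP-D3(BJ)/def2-SVP in the gas phase. The products show a reaction energy of 25.6 kcal/mol in electronic energy between the separate, relaxed molecules of the two sides at ωB97M-V/def2-TZVP//B3LYP-D3(BJ)/def2-SVP in the gas phase. The blind forecast of 22.0 kcal/mol for the reaction energy in electronic energy between the separate, relaxed molecules of the two sides at ωB97M-V/def2-TZVP//B3LYP-D3(BJ)/def2-SVP in the gas phase lies 3.6 kcal/mol under the calculated value.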